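I start with the drawing: `CC[C:3]([CH:7]=[CH2:1])=[CH2:2].c1coc(C[CH:4]=[O:8])c1>>CC[C:3]1=[CH:7][CH2:1][C@H:4](Cc2ccco2)[O:8][CH2:2]1`. C3 carries an ethyl group and is bonded to both C7 and C2. C1 and C2 are bare methylene ends. C4 is the aldehyde carbon, and a methylene group links it to the furan ring. O8 is the aldehyde oxygen.

Two bonds form: C1-C4 and C2-O8. C4-O8 drops to a single bond. C1-C7 drops to a single bond, and so does C3-C2. C7-C3 rises to a double bond. The product holds a six-membered ring with one oxygen in it. I commit to that much.

As drawn, from left to right, this step is a hetero-Diels-Alder reaction of a diene with a heterodienophile.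

The saddle point and the minima on both sides were optimised at B3LYP-D3(BJ)/def2-SVP. At that saddle point the reacting atoms form a ring, and the shape is endo. Every other level is a single point on those structures. So my questions are plain. How high is the barrier at each level? How far does the number differ from level to level?

Energies are given in electronic energy at B3LYP-D3(BJ)/def2-SVP in the gas phase and a barrier is counted from the separated molecules, unless something else is named.

I open with a 17.5 kcal/mol barrier in electronic energy above the separated molecules at B3LYP-D3(BJ)/def2-SVP in the gas phase. Now I change the basis set alone, and the calculation returns a 16.0 kcal/mol barrier in electronic energy above the separated molecules at B3LYP-D3(BJ)/6-31G(d)//B3LYP-D3(BJ)/def2-SVP in the gas phase. Next I change the functional and go back to the opening basis set, which brings a 16.2 kcal/mol barrier in electronic energy above the separated molecules at PBE0-D3(BJ)/def2-SVP//B3LYP-D3(BJ)/def2-SVP in the gas phase. That functional on its second basis set brings a 19.1 kcal/mol barrier in electronic energy above the separated molecules at PBE0-D3(BJ)/def2-TZVP//B3LYP-D3(BJ)/def2-SVP in the gas phase. Two levels remain. One yields a 22.7 kcal/mol barrier in electronic energy above the separated molecules at M06-2X/6-311+G(d,p)//B3LYP-D3(BJ)/def2-SVP in the gas phase. The other yields a 24.6 kcal/mol barrier in electronic energy above the separated molecules at ωB97X-D/def2-TZVP//B3LYP-D3(BJ)/def2-SVP in the gas phase.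

Now the reaction energies, in the same order. I start from a -27.8 kcal/mol reaction energy in electronic energy between the separate, relaxed molecules of the two sides at B3LYP-D3(BJ)/def2-SVP in the gas phase, and beside it I put a -28.4 kcal/mol reaction energy in electronic energy between the separate, relaxed molecules of the two sides at B3LYP-D3(BJ)/6-31G(d)//B3LYP-D3(BJ)/def2-SVP in the gas phase. The next pair is a -36.4 kcal/mol reaction energy in electronic energy between the separate, relaxed molecules of the two sides at PBE0-D3(BJ)/def2-SVP//B3LYP-D3(BJ)/def2-SVP in the gas phase and a -31.6 kcal/mol reaction energy in electronic energy between the separate, relaxed molecules of the two sides at PBE0-D3(BJ)/def2-TZVP//B3LYP-D3(BJ)/def2-SVP in the gas phase. The last pair is a -29.3 kcal/mol reaction energy in electronic energy between the separate, relaxed molecules of the two sides at M06-2X/6-311+G(d,p)//B3LYP-D3(BJ)/def2-SVP in the gas phase and a -27.8 kcal/mol reaction energy in electronic energy between the separate, relaxed molecules of the two sides at ωB97X-D/def2-TZVP//B3LYP-D3(BJ)/def2-SVP in the gas phase.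

Back to the barrier, and now to the shifts, one level at a time. I take the change of basis set: going from B3LYP-D3(BJ)/def2-SVP to B3LYP-D3(BJ)/6-31G(d)//B3LYP-D3(BJ)/def2-SVP, in electronic energy in the gas phase, lowers the barrier, counted from the separated molecules, by 1.5 kcal/mol. Then the change of functional: going from B3LYP-D3(BJ)/def2-SVP to PBE0-D3(BJ)/def2-SVP//B3LYP-D3(BJ)/def2-SVP, in electronic energy in the gas phase, lowers the barrier, counted from the separated molecules, by 1.3 kcal/mol. Then its second basis set: going from B3LYP-D3(BJ)/def2-SVP to PBE0-D3(BJ)/def2-TZVP//B3LYP-D3(BJ)/def2-SVP, in electronic energy in the gas phase, raises the barrier, counted from the separated molecules, by 1.6 kcal/mol. Then the next level: going from B3LYP-D3(BJ)/def2-SVP to M06-2X/6-311+G(d,p)//B3LYP-D3(BJ)/def2-SVP, in electronic energy in the gas phase, raises the barrier, counted from the separated molecules, by 5.2 kcal/mol. I end with the remaining one: going from B3LYP-D3(BJ)/def2-SVP to ωB97X-D/def2-TZVP//B3LYP-D3(BJ)/def2-SVP, in electronic energy in the gas phase, raises the barrier, counted from the separated molecules, by 7.1 kcal/mol.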